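A chain that bites its own tail: that is what the forecaster thought on seeing `C/[C:5](C#N)=[N:9]/[CH:1]=[C:3](/C)N` become `C[C:5]1(C#N)[N:9]=[CH:1][C:3]1(C)N`. I take that as my starting point and read the structures myself.

The chain runs C5, N9, C1, C3. C5 carries a methyl group and the cyano group. C3 carries a methyl group and the amino group. The two ends meet, so a ring of four atoms closes. C5-C3 forms. C3-C1 drops to a single bond. C1-N9 rises to a double bond. C5-N9 drops to a single bond. Four bonds change, and only one of them is new.

Now the forecast. The forecaster reasoned that a small ring built from an open conjugated chain should lie above that chain in energy. It reasoned that the amino group at one end and the cyano group at the other would stabilise the open chain through the conjugated path. In the ring both groups would sit on saturated carbons, so that stabilisation should be given up on the way. The forecaster concluded that the saddle point would be shifted toward the product, and it expected a late transition state. A late transition state should bring a rather short distance between the two ends. The forecaster expected the barrier to exceed that of a plain closure of this kind, since the stabilisation of the open chain would have to be paid for.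

I move on to the calculation, geometry before energy. At the saddle point the calculation gives a C5-C3 distance of 2.28 Å at the transition state. For reference, the closed ring has a C5-C3 distance of 1.63 Å at the product end of the path. The motion across the top comes with a single imaginary frequency of 359i cm-1.

How far have the bonds gone? A word on definitions: bond orders are Wiberg bond orders in the IAO basis and charges are IAO charges. The calculation gives a C5-C3 bond order of 0.37 at the transition state, and C5-C3 has covered 38% of the way to its product bond order. Around the ring I find a C3-C1 bond order of 1.11, a C1-N9 bond order of 1.75 and a C5-N9 bond order of 1.15. On the course of the path, along the path the bonds change in one stage.

What of the charges at the two ends? The calculation puts a charge of 0.14 e on C3 at the reactant end of the path and a charge of 0.07 e on C5. At the top it puts a charge of 0.14 e on C3 at the transition state and a charge of 0.02 e on C5.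

Now I need energies. The convention: unless something else is named, an energy here is an electronic energy at B3LYP-D3(BJ)/def2-SVP in the gas phase, and a barrier is counted from the minimum at the reactant end of the path. The calculation gives a reaction energy of 17.4 kcal/mol in electronic energy between the minima at the two ends of the path at B3LYP-D3(BJ)/def2-SVP in the gas phase. For the climb across methods, the same saddle point gives a barrier in electronic energy above the minimum at the reactant end of the path in the gas phase of 43.1 kcal/mol at M06-2X/def2-TZVP, 41.0 kcal/mol at ωB97M-V/def2-TZVP and 42.2 kcal/mol at B3LYP-D3(BJ)/def2-SVP.

I go through the verdicts one at a time. On the new bond's length: the blind forecast of 2.10 Å for C5-C3 at the transition state came out 0.18 Å too short. On the place of the saddle point along the path: the blind forecast that the transition state would be late does not hold: the saddle point is early. On the barrier: the blind forecast of 39.0 kcal/mol for the barrier in electronic energy above the minimum at the reactant end of the path at B3LYP-D3(BJ)/def2-SVP in the gas phase came out 3.2 kcal/mol too low. With the geometries unchanged, a better level, ωB97M-V/def2-TZVP, gives this step a reaction energy of +6.9 kcal/mol.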